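`C[C:8](C)(/[CH:9]=[CH:1]/c1ccccc1Cl)[S:5][C:3]#[N:4]`

Start at the reactant end, with every bond still as drawn. C8 carries two methyl groups, the sulfur S5 and the alkene carbon C9. C9 is double-bonded to C1, and C1 carries a hydrogen and the ortho-chlorophenyl ring. On the other side of S5 sits the cyano group, C3 triple-bonded to N4, with N4 at the free end. So the chain runs N4, C3, S5, C8, C9, C1, and the two ends of that chain are the atoms to watch. The full step as drawn: `C[C:8](C)(/[CH:9]=[CH:1]/c1ccccc1Cl)[S:5][C:3]#[N:4]>>C[C:8](C)=[CH:9][C@@H:1](c1ccccc1Cl)[N:4]=[C:3]=[S:5]`.

As drawn, from left to right, this step is a [3,3]-sigmatropic rearrangement of an allylic cyanate or thiocyanate to an isocyanate or isothiocyanate.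

Comparing the two sides, N4-C1 forms and S5-C8 breaks. C8-C9 rises to a double bond and C9-C1 drops to a single bond, so the alkene has moved along by one position. C3-S5 rises to a double bond, and N4-C3 goes from triple to double. On the right, C8 keeps its two methyl groups and is double-bonded to C9, while C1 is a stereocentre carrying hydrogen, the ortho-chlorophenyl ring, C9 and N4. S5 is now the free end of the chain. The six atoms N4, C3, S5, C8, C9 and C1 make up the ring at the transition state.

Two conventions for everything below. Unless something else is named, an energy here is an electronic energy at B3LYP-D3(BJ)/def2-SVP in the gas phase and a barrier is counted from the minimum at the reactant end of the path. Also, by bond order is meant the Wiberg bond order in the IAO basis, by charge the IAO charge.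

The bonds to track along the path are N4-C1 and S5-C8. For those two, the point at 25% of the stretch of the path in which the bonds change has an electronic energy at B3LYP-D3(BJ)/def2-SVP in the gas phase of 9.7 kcal/mol above the minimum at the reactant end of the path, with 2.68 Å for N4-C1 (bond order 0.06), 2.45 Å for S5-C8 (0.46).

Do N4-C1 and S5-C8 change together or one after the other? Along the path S5-C8 changes before N4-C1. In numbers, S5-C8 is half changed at 28% of the stretch of the path in which the bonds change, and N4-C1 is half changed at 74% of that stretch. The path runs in two stages through a single transition state, with no minimum between them.

Where does the transition state lie? The transition state comes at 62% of the stretch of the path in which the bonds change. Judged by how far the bond changes have come at the transition state, 57% on average (under 40% early, over 60% late), the transition state is central; the per cent of the stretch says where it lies on the way, which is another measure.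

Which of the two bonds has come further there? At the transition state, N4-C1 is less advanced than S5-C8.

How high does the path climb at that saddle point? In the calculation the climb comes out as a barrier that comes to 13.9 kcal/mol in electronic energy above the minimum at the reactant end of the path at B3LYP-D3(BJ)/def2-SVP in the gas phase. Beside it stands a barrier that comes to 23.4 kcal/mol in electronic energy above the minimum at the reactant end of the path at ωB97M-V/def2-TZVP//B3LYP-D3(BJ)/def2-SVP in the gas phase.

Now N4-C1 and S5-C8 once more: the point at 76% of the stretch of the path in which the bonds change has an electronic energy at B3LYP-D3(BJ)/def2-SVP in the gas phase of 11.9 kcal/mol above the minimum at the reactant end of the path, with 1.88 Å for N4-C1 (bond order 0.53), 3.11 Å for S5-C8 (0.06).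

The path goes on beyond the point at 76% of that stretch: the energy there is still 21.1 kcal/mol above the minimum at the product end of the path. The calculation gives a reaction energy of -9.2 kcal/mol in electronic energy between the minima at the two ends of the path at B3LYP-D3(BJ)/def2-SVP in the gas phase. B3LYP-D3(BJ)/def2-SVP puts this step's reaction energy too low: on the same geometries ωB97M-V/def2-TZVP gives -2.6 kcal/mol.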